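Look at `C[S@:6](=[O:4])[C:8]1(CC#N)CCCC[CH2:7]1>>C[S:6][OH:4].N#CC[C:8]1=[CH:7]CCCC1`: H7-O4 has to form, while H7-C7 and C8-S6 have to break. The step drawn here, read from left to right, is a sulfoxide syn elimination. What is the reactant? It is a sulfoxide built on a six-membered carbon ring, and S6 is a stereocentre that carries a methyl group, O4 and the ring carbon C8. What else sits on C8? It bears a cyanomethyl group, a methylene carbon with the cyano group on it, and it has two ring neighbours, one of them C7. And C7? It is a ring methylene carbon, and H7 is one of its two hydrogens. What comes out on the carbon side? C7-C8 rises to a double bond in `N#CC[C:8]1=[CH:7]CCCC1`, a cyclohexene with the cyanomethyl group on C8 and one hydrogen on C7. What comes out on the sulfur side? In `C[S:6][OH:4]`, S6 is bonded to the methyl group and O4, and O4 bears the former H7. The sulfur-oxygen link is drawn double on the left and single on the right, and S6 is no longer a stereocentre. Each barrier stands above the reactant at its lowest located minimum; the barriers told here are electronic energies, all at B3LYP-D3(BJ)/def2-SVP; no structure was relaxed in a solvent model: each such model acts on the gas-phase geometries as they are. This step's barrier is 26.4 kcal/mol in the gas phase and 28.1 kcal/mol in a conductor-like polarizable continuum model of acetonitrile: a change of +1.7 kcal/mol. In the class as counted, 127 steps, the median shift of the barrier is +2.0 kcal/mol; eight of ten lie between +0.8 kcal/mol and +3.0 kcal/mol; this step, itself not counted, lies within that span. If a further step of this class is in question, the class's rule gives that step's barrier in the conductor-like model of acetonitrile as the one in the gas phase plus 2.0 kcal/mol, the margin being 1.2 kcal/mol, the farthest that the span runs from its median; the margin is on the shift alone, not on how true the continuum model is; with 1.2 kcal/mol of margin on 2.0 kcal/mol, eight cases of ten share the sign of the shift, while its size runs from +0.8 kcal/mol to +3.0 kcal/mol: which way is settled, how far is not. This step's barrier by the rule is 26.4 kcal/mol plus 2.0 kcal/mol, which is 28.4 kcal/mol; computed in the conductor-like model of acetonitrile, the barrier is 28.1 kcal/mol, a distance of 0.3 kcal/mol, inside the margin; had nothing been added, 1.7 kcal/mol would lie between the two. On the same geometries the more reliable ωB97M-V/def2-TZVP gives this step a gas-phase barrier of 38.1 kcal/mol.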